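In `N#Cc1cccc(-c2cc[c:9]([N:4]=[N+:8]=[N-:6])[n:2]c2)c1>>N#Cc1cccc(-c2cc[c:9]3[n:4][n:8][n:6][n:2]3c2)c1`, C9 of the six-membered ring carries an azide group, and the atom next to C9 in that ring is the ring nitrogen N2. As drawn, from left to right, this step is an azide-tetrazole ring closure.

The reactant is a pyridine with two substituents: the azide group on C9 and, para to C9, a phenyl ring that has a cyano group meta to the bond between the two rings. The other neighbour of N2 is a ring carbon with a hydrogen, and N2 itself bears no substituent. The azide chain runs from C9 through N4 and N8 to N6, and these three nitrogens carry no hydrogen and no further group. N4 is drawn with a single bond to C9 and a double bond to N8. N8 is drawn with a second double bond, to N6, and with the formal positive charge; the terminal atom N6 has the formal negative charge. The chain end and the ring nitrogen are the two atoms that join: N2-N6 forms, and no bond breaks as drawn. C9-N4 gains double-bond character. N8-N6 is drawn as a double bond in the azide and as a ring bond in the product. The product `N#Cc1cccc(-c2cc[c:9]3[n:4][n:8][n:6][n:2]3c2)c1` contains a new five-membered ring of C9, N4, N8, N6 and N2, a tetrazole fused to the six-membered ring through the shared atoms C9 and N2; N2 now bears three ring bonds, and neither formal charge remains. The cyano group and the bond between the two rings are drawn unchanged.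

Counted from the reactant at its lowest located minimum: electronic energies, gas phase, geometries from B3LYP-D3(BJ)/def2-SVP throughout. 21.7 kcal/mol at B3LYP/def2-SVP, 21.0 kcal/mol at B3LYP-D3(BJ)/def2-SVP: this step's barrier moves by -0.7 kcal/mol between the two. Over 355 steps of the class, computed alike, that change has a median of -0.6 kcal/mol; its middle eight tenths run from -1.0 kcal/mol to -0.5 kcal/mol: this step lies inside that span. Add the class's median to a barrier at B3LYP/def2-SVP: in eight of ten or more of these steps the sum lay within 0.4 kcal/mol of the barrier at B3LYP-D3(BJ)/def2-SVP; on a next step of the class allow for as much. On this step itself 21.7 kcal/mol with the median added gives 21.1 kcal/mol, 0.1 kcal/mol from the 21.0 kcal/mol at B3LYP-D3(BJ)/def2-SVP: within that allowance.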